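`CC/[CH:2]=[N+:1](/C)[CH2-:7].CO[C:6](C)=[CH2:5]>>CC[C@H:2]1[N:1](C)[CH2:7][C@:6](C)(OC)[CH2:5]1`

`C[N+:1](=[CH2:2])[CH2-:7].CO[C:6](C)=[CH2:5]>>CO[C@@:6]1(C)[CH2:7][N:1](C)[CH2:2][CH2:5]1`

As drawn, from left to right, either reaction is a 1,3-dipolar cycloaddition of an azomethine ylide to an alkene.

Same in both: the alkene and the frame of the ylide. The alkene has a methoxy group and a methyl group on C6, and C5 is a plain methylene end. In the ylide, N1 is the middle atom: it carries a methyl group and the formal plus charge. C7 is a methylene end with the formal minus charge, and C2 is the other carbon, drawn double-bonded to N1.

Bond changes, the same for both reactions: C2-C5 forms and C7-C6 forms, while C2-N1 drops to a single bond and C5-C6 drops to a single bond.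

The one thing that differs is the group on C2. In the ethyl member, C2 carries an ethyl group and one hydrogen. In the hydrogen member, a second hydrogen stands in the ethyl group's place, which makes C2 a methylene end too. So the varied group sits directly on a reacting atom, at one end of the new C2-C5 bond.

Each product is a neutral five-membered ring made of N1, C2, C5, C6 and C7, with every substituent still in place. The ethyl member's product has stereocentres at C2 and C6; the hydrogen member's product has one, at C6.

Both members' barriers are counted from the separated molecules; both levels use one set of geometries, optimised at B3LYP-D3(BJ)/def2-SVP; at 1.0 kcal/mol or less a gap counts as too close to call; the numbers compared are electronic energies in the gas phase.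

At M06-2X/def2-TZVP one finds a barrier of 9.7 kcal/mol for the ethyl member and of 6.7 kcal/mol for the hydrogen member: the hydrogen member has the lower barrier, by 3.0 kcal/mol.

At ωB97M-V/def2-TZVP the calculation gives 9.4 kcal/mol for the ethyl member and 6.7 kcal/mol for the hydrogen member, a gap of 2.7 kcal/mol with the hydrogen member as the lower.

With the change of level the ethyl member's barrier moves by -0.3 kcal/mol and the hydrogen member's by 0.0 kcal/mol: the gap (the hydrogen member's barrier less the ethyl member's) goes from -3.0 kcal/mol to -2.7 kcal/mol and so moves by 0.3 kcal/mol.

Taking the counted pairs of the class together, 93 pairs of 110 reactions, a barrier's move has a median size of 0.2 kcal/mol, a gap's move one of 0.2 kcal/mol, and eight of ten gaps move by no more than 0.4 kcal/mol; 60 of the pairs have a gap that is called at M06-2X/def2-TZVP: at ωB97M-V/def2-TZVP the order is kept in 56 of these, turned round in none and too close to call in 4; this pair is among those counted.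

If a further pair of this class is in question, the gap at ωB97M-V/def2-TZVP is estimated as the gap at M06-2X/def2-TZVP, plus or minus 0.4 kcal/mol in eight cases of ten; the barriers themselves move no further in this class: 0.2 kcal/mol in the median against 0.2 kcal/mol; these numbers leave aside how near either level comes to the truth.

This pair's own move of the gap, 0.3 kcal/mol, lies within the 0.4 kcal/mol that covers eight cases of ten; the pair's order holds: the hydrogen member has the lower barrier at M06-2X/def2-TZVP and at ωB97M-V/def2-TZVP.

How often such an estimate holds was counted on some computed cases of the class; for further cases it may hold less often.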